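In the reactant `Cl[c:11]1[cH:4]cc[c:8]([O:3][CH2:6][CH:7]=[CH2:2])[cH:5]1` the ether oxygen O3 sits on ring carbon C8 and carries an allyl chain that runs C6, C7, C2. The ring carbon C5 lies between C8 and C11, and C11 bears the chlorine. On the way to `Cl[C:11]1=[CH:4]C=C[C:8](=[O:3])[C@H:5]1[CH2:2][CH:7]=[CH2:6]` the bond C5-C2 forms and O3-C6 breaks. C8-O3 rises to a double bond, and C6-C7 rises to a double bond, while C7-C2 drops to a single bond. The six reacting atoms close a ring in the transition state, in the boat shape.

The forecaster reasoned that the ring would have to give up its cyclic stabilization on the way to the saddle point. It expected the boat arrangement to cost extra, and it thought that the chlorine beside C5 should push the barrier up further. The forecaster judged that the new carbonyl group and the new carbon-carbon bond would only partly repay that loss, so the product should lie above the reactant.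

For the energies, the level is M06-2X/def2-TZVP//B3LYP-D3(BJ)/def2-SVP in the gas phase and the energies are given in electronic energy, unless something else is named; a barrier is counted from the reactant at its lowest located minimum. At this level the calculation gives a barrier of 44.9 kcal/mol. On the height of the step, the forecast of 38.0 kcal/mol for the barrier came out 6.9 kcal/mol too low. On the balance between the two sides, the blind forecast of 8.0 kcal/mol for the reaction energy between the separate, relaxed molecules of the two sides at M06-2X/def2-TZVP came out 2.6 kcal/mol too low.

Zero-point energy is the vibrational energy that a molecule keeps even at absolute zero. At this level going from electronic energy to electronic energy with zero-point energy lowers the barrier by 1.7 kcal/mol. Enthalpy adds the thermal energy of motion. Here going from electronic energy to enthalpy lowers the barrier by 2.0 kcal/mol. Free energy adds the entropy term as well, with every vibration treated as harmonic. At this level going from electronic energy to free energy (harmonic, 1 atm) moves the barrier by 0.8 kcal/mol, which counts as about the same. After Grimme, the entropy of each vibration is a blend of a harmonic oscillator's and a free rotor's, with a greater share of the rotor for a softer vibration. This treatment yields a barrier of 43.7 kcal/mol in free energy (low modes after Grimme, 1 atm) above the reactant at its lowest located minimum at M06-2X/def2-TZVP//B3LYP-D3(BJ)/def2-SVP in the gas phase.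

The starting point is the second choice. The calculation gives a barrier of 44.9 kcal/mol in electronic energy above the minimum at the reactant end of the path at M06-2X/def2-TZVP//B3LYP-D3(BJ)/def2-SVP in the gas phase. The third choice is the level of theory, and the same saddle point gives a barrier in electronic energy above the reactant at its lowest located minimum of 36.5 kcal/mol at B3LYP-D3(BJ)/def2-SVP, 34.5 kcal/mol at B3LYP-D3(BJ)/def2-TZVP, 46.8 kcal/mol at M06-2X/def2-SVP, 45.0 kcal/mol at ωB97X-D/def2-SVP and 44.9 kcal/mol at M06-2X/def2-TZVP.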